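`[CH2:9]=[N+:8]=[N-:5].N#CC[C:6]#[CH:7]>>N#CC[C:6]1=[CH:7][CH2:9][N:8]=[N:5]1`

`CC(C)(C)[CH:9]=[N+:8]=[N-:5].N#CC[C:6]#[CH:7]>>CC(C)(C)[C@@H:9]1[N:8]=[N:5][C:6](CC#N)=[CH:7]1`

One class holds both reactions shown: taken from left to right as drawn, either one is a 1,3-dipolar cycloaddition of a diazo compound to an alkyne.

The single change between the two structures is one substituent on C9: the hydrogen member has two hydrogens on that carbon, and the tert-butyl member has one hydrogen and a tert-butyl group. That group sits directly on C9, an atom whose bonds change, on the left-hand side and on the right-hand side alike. On the left of each reaction stand two separate molecules: the diazo compound, a chain C9-N8-N5 with a formal plus charge on N8 and a formal minus charge on N5, and the alkyne, whose triple bond joins C6 to the terminal C7, with a methylene carrying the cyano group on C6. On the right stands one neutral molecule with a five-membered ring of C9, N8, N5, C6 and C7. In both reactions two bonds form, C9-C7 and N5-C6, and these close the ring. C9-N8 drops to a single bond. C7-C6 is a triple bond on the left and a double bond on the right. No link between two atoms is gone on the right-hand side. In the tert-butyl member, C9 on the right-hand side is a stereocentre, drawn with one configuration.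

Reactants and products keep their gas-phase structures, and the solvent model is applied to these in a single-point calculation; lower means further towards the negative; at 1.0 kcal/mol or less apart, two reaction energies are too close to call; what is compared throughout is the electronic reaction energy at B3LYP-D3(BJ)/def2-SVP; right-hand side less left-hand side, taken between the separate, relaxed molecules of the two sides: that is either member's reaction energy.

For the reaction energy in the gas phase the calculation returns -58.7 kcal/mol for the hydrogen member and -61.1 kcal/mol for the tert-butyl member: a difference of 2.4 kcal/mol, and the tert-butyl member lies lower.

The hydrogen member's reaction energy in a conductor-like polarizable continuum model of toluene amounts to -59.0 kcal/mol, the tert-butyl member's to -61.0 kcal/mol: a difference of 2.0 kcal/mol, and the tert-butyl member lies lower.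

The difference, the tert-butyl member's reaction energy less the hydrogen member's, is itself a reaction energy: that of a formal exchange, the tert-butyl member's reaction run forwards and the hydrogen member's run backwards.

The hydrogen member's reaction energy shifts by -0.3 kcal/mol between the gas phase and the conductor-like model of toluene; the tert-butyl member's shifts by +0.1 kcal/mol: the difference goes from -2.4 kcal/mol to -2.0 kcal/mol, a change of 0.4 kcal/mol.

Within the class (329 counted pairs from 315 reactions), one reaction energy shifts by 0.5 kcal/mol and a pair's difference by 0.3 kcal/mol (median sizes); in eight pairs out of ten the difference changes by 0.8 kcal/mol at most; a lower member is named in the gas phase in 261 pairs; in the conductor-like model of toluene that member stays lower in 241, gives way in none, and the call is too close in 20; this pair was itself counted.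

For a pair of the class that was not counted, estimate the difference in the conductor-like model of toluene by the one in the gas phase; eight times out of ten the two lie within 0.8 kcal/mol; the ranking is kept in 241 of 261 ranked pairs; one reaction energy alone shifts by 0.5 kcal/mol in the median, more than the 0.3 kcal/mol of a difference but short of double; the accuracy of the continuum model is not what these counts test.

This pair's own difference changes by 0.4 kcal/mol between the two settings, within the rule's 0.8 kcal/mol; in the gas phase as in the conductor-like model of toluene, the lower reaction energy belongs to the tert-butyl member.

How often such an estimate holds was counted on some computed cases of the class; for further cases it may hold less often.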